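Reading this as a synthetic chemist, start with what the forecaster could see: the two structures, the bonds that change and the question asked. It could see no number from any calculation. As drawn, from left to right, this step is a [2+2] cycloaddition of two ketenes to a cyclobutane-1,3-dione. Partner A is `C[CH:2]=[C:3]=O`, which bears C2 and C3, and partner B is `O=[C:6]=[CH:1]F`, which bears C1 and C6. In the drawings, C2 carries the methyl group and is double-bonded to C3, which carries an oxygen. C1 carries the fluorine and is double-bonded to C6, which carries the other oxygen. The product is a ring of four carbons, with C2 joined to C6 and C3 joined to C1, so the two carbonyl carbons, C3 and C6, stand opposite one another.

The forecaster reasoned that each central ketene carbon would be a strong electrophile and that each terminal carbon would be the nucleophilic end. The forecaster reasoned that the methyl group on C2 would push electron density into that carbon and make it the better nucleophile of the two terminal carbons. It reasoned too that the fluorine on C1 would withdraw density and make C6 the more electrophilic central carbon. The forecaster concluded that C2-C6 should be the bond to form first and should stand well developed at the transition state, already close to a stretched single bond. C3-C1 should join the poorer pair of carbons and should still be long at that point, with the ring closing only after the saddle. The forecaster pictured a transition state with considerable charge separation, and it thought the push-pull pattern of the substituents would lower the barrier relative to the parent ketene pairing. The forecaster concluded that the transition state would be best called central.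

Now to the transition state itself, starting with the bond between the methyl-bearing carbon and the fluoroketene's central carbon. The optimised structure has C2-C6 measuring 1.82 Å at the transition state. The forecast of 1.85 Å for C2-C6 was 0.03 Å too long, which counts as a hit. On the opposite side of the ring the structure shows C3-C1 measuring 2.76 Å. The forecast of 2.65 Å for C3-C1 was 0.11 Å too short, which counts as a hit. For a yardstick, the product has C2-C6 measuring 1.55 Å at the product end of the path and C3-C1 measuring 1.55 Å.

Lengths alone give only part of the story, and bond orders fill in the rest. Bond orders are Wiberg bond orders in the IAO basis and charges are IAO charges, at B3LYP-D3(BJ)/def2-SVP. The new ring bonds carry a C2-C6 bond order of 0.54 at the transition state and a C3-C1 bond order of 0.09. The two double bonds of the drawings, C2-C3 and C1-C6, each drop to a single bond in the product. Those two carry a C2-C3 bond order of 1.31 at the transition state and a C1-C6 bond order of 1.50.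

How far have the new bonds come? C2-C6 has covered 57% of the way to its product bond order. C3-C1 has covered 9% of the way to its product bond order. On average the two forming bonds stand at 33% of their change in bond order. The blind forecast that the transition state would be central does not hold: this is an early transition state. The path runs in one stage.

That leaves the energy, which is what decides whether a chemist takes interest in a step. What follows is electronic energy at ωB97M-V/def2-TZVP on geometries from B3LYP-D3(BJ)/def2-SVP in the gas phase wherever nothing else is named, with each barrier counted from the separated molecules. Over the full step, the calculation arrives at a -36.2 kcal/mol reaction energy in electronic energy between the separate, relaxed molecules of the two sides at ωB97M-V/def2-TZVP//B3LYP-D3(BJ)/def2-SVP in the gas phase. On the frontier orbitals of the separated partners, the gap from the HOMO of partner A to the LUMO of partner B at B3LYP-D3(BJ)/def2-SVP, 4.0 eV, is smaller than the gap from the HOMO of partner B to the LUMO of partner A at B3LYP-D3(BJ)/def2-SVP, 5.6 eV.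

The cost of reaching the transition state can be split between the two partners. The electronic distortion energy of partner B at B3LYP-D3(BJ)/def2-SVP in the gas phase, 20.6 kcal/mol, is larger than that of partner A, 7.8 kcal/mol. Set against those costs stands an electronic interaction energy of -24.1 kcal/mol between the two distorted partners at the transition state at B3LYP-D3(BJ)/def2-SVP in the gas phase. The 7.8 kcal/mol of electronic energy to distort partner A, the 20.6 kcal/mol of electronic energy to distort partner B and the electronic interaction energy of -24.1 kcal/mol between them add up to the barrier of 4.3 kcal/mol in electronic energy above the separated molecules at B3LYP-D3(BJ)/def2-SVP in the gas phase. For the climb itself, the step comes out with a 7.8 kcal/mol barrier in electronic energy above the separated molecules at ωB97M-V/def2-TZVP//B3LYP-D3(BJ)/def2-SVP in the gas phase. The blind forecast of 26.0 kcal/mol for the barrier in electronic energy above the separated molecules at ωB97M-V/def2-TZVP//B3LYP-D3(BJ)/def2-SVP in the gas phase was 18.2 kcal/mol too high.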